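`[BH3-:3][NH3+:5].N#CC[N:8]=[CH2:1]>>[BH2:3][NH2:5].N#CC[NH:8][CH3:1]`

`[BH3-:3][NH3+:5].C1CC1[N:8]=[CH2:1]>>[BH2:3][NH2:5].C1CC1[NH:8][CH3:1]`

One class holds both reactions shown: taken from left to right as drawn, either one is a transfer of two hydrogens from an amine borane to an imine.

The cyanomethyl member and the cyclopropyl member have the same amine borane on the left-hand side and the same boron-nitrogen molecule, `[BH2:3][NH2:5]`, on the right-hand side. Beside the amine borane stands an imine, and beside the boron-nitrogen molecule stands an amine. In both reactions, the right-hand side has two bonds absent from the left-hand side: H5-N8 and H3-C1 are new bonds. H5-N5 and B3-H3 are lost, and C1-N8 drops to a single bond. The one group that is changed is the group on N8. The cyanomethyl member has a methylene carbon bearing a cyano group there, and the cyclopropyl member has a three-membered carbon ring. On each side of each reaction, this group sits directly on N8, an atom whose bonds change.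

Neither the level nor the medium changes: each number is a reaction energy at B3LYP-D3(BJ)/def2-SVP in the gas phase; lower means further towards the negative; at 1.0 kcal/mol or less apart, two reaction energies are too close to call; the same structures, optimised at B3LYP-D3(BJ)/def2-SVP, are used for both kinds of energy, and the harmonic frequencies come from that level; either member's reaction energy is a difference between the separate, relaxed molecules of the two sides: right-hand side less left-hand side; free energy is meant at 298.15 K, with each molecule as an ideal gas at 1 atm.

In electronic energy the cyanomethyl member shows a reaction energy of -35.3 kcal/mol, the cyclopropyl member one of -30.0 kcal/mol: a difference of 5.3 kcal/mol, and the cyanomethyl member lies lower.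

In free energy, -33.5 kcal/mol is computed as the reaction energy of the cyanomethyl member, -28.5 kcal/mol as that of the cyclopropyl member: a difference of 5.0 kcal/mol, and the cyanomethyl member lies lower.

The difference, the cyclopropyl member's reaction energy less the cyanomethyl member's, is what a formal exchange would cost or give: the cyclopropyl member's reaction forwards together with the cyanomethyl member's backwards.

The shifts from electronic energy to free energy are +1.8 kcal/mol (the cyanomethyl member) and +1.5 kcal/mol (the cyclopropyl member); the difference between the two changes by 0.3 kcal/mol, from +5.3 kcal/mol to +5.0 kcal/mol.

In this class, where 151 pairs of 125 reactions are counted, a reaction energy shifts by 2.0 kcal/mol in the median, a difference by 0.4 kcal/mol (sizes only); eight in ten differences change by 0.8 kcal/mol at most; for the 95 pairs that can be ranked in electronic energy, the ranking in free energy is the same in 83, reversed in none and too close to call in 12; this pair was itself counted.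

On a further pair from this class, no correction is applied: the difference in electronic energy is taken over in free energy, and eight times out of ten that misses by 0.8 kcal/mol or less; the lower member stays the lower in 83 of 95 pairs that can be ranked; one reaction energy alone shifts by 2.0 kcal/mol in the median, at least double the 0.4 kcal/mol of a difference; the counts compare one setting with the other and give no verdict on the harmonic treatment.

Held against that rule, this pair's difference changes by 0.3 kcal/mol, within the rule's 0.8 kcal/mol; the cyanomethyl member stays the lower member, in electronic energy and in free energy.

How often such an estimate holds was counted on some computed cases of the class; for further cases it may hold less often.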